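Start with the left-hand side. In `C[N+:3](C)([O-:8])[CH2:5][C:4]#[C:9]C1CC1` the nitrogen N3 carries two methyl groups, the oxygen O8 and the methylene carbon C5, and as drawn it bears a formal positive charge, with a formal negative charge on O8. C5 is tied to the alkyne carbon C4, and the other alkyne carbon, C9, carries the cyclopropyl ring. The oxygen therefore stands on the nitrogen at one end of a three-carbon chain, and C9 is the far end of that chain.

The full change, as drawn, is `C[N+:3](C)([O-:8])[CH2:5][C:4]#[C:9]C1CC1>>C[N:3](C)[O:8][C:9](C1CC1)=[C:4]=[CH2:5]`.

As drawn, from left to right, this step is a [2,3] shift of propargylamine N-oxides to O-allenyl hydroxylamines.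

Reading across the arrow, C9-O8 forms and C5-N3 breaks, while O8 keeps its bond to N3. C4-C5 rises to a double bond and C9-C4 drops to a double bond, which leaves C4 as the middle carbon of an allene. Both formal charges are gone on the right-hand side.

For anyone planning to use this step, several things are open. How high is the barrier? How much does that number depend on the method applied to the same structures? What does a solvent model do to it? And where does the step land?

One saddle point can carry several correct numbers under the word barrier, so the terms come first. What follows is electronic energy at ωB97M-V/def2-TZVP on geometries from B3LYP-D3(BJ)/def2-SVP in the gas phase, with each barrier counted from the reactant at its lowest located minimum, wherever nothing else is named.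

On those terms, the step faces a barrier that comes to 24.4 kcal/mol above the reactant at its lowest located minimum, in electronic energy at ωB97M-V/def2-TZVP//B3LYP-D3(BJ)/def2-SVP in the gas phase.

Now keep the structures and change only the method. On the geometries optimised at B3LYP-D3(BJ)/def2-SVP, the saddle point's and those of the minima on both sides, the barrier in electronic energy above the reactant at its lowest located minimum in the gas phase comes to 14.1 kcal/mol at B3LYP-D3(BJ)/def2-SVP, 24.1 kcal/mol at M06-2X/6-31G(d), 27.3 kcal/mol at M06-2X/def2-TZVP, 20.2 kcal/mol at ωB97X-D/def2-SVP and 24.4 kcal/mol at ωB97M-V/def2-TZVP.

Take the method that made the geometries as the reference point. Going from B3LYP-D3(BJ)/def2-SVP to M06-2X/6-31G(d)//B3LYP-D3(BJ)/def2-SVP, in electronic energy in the gas phase, raises the barrier, counted from the reactant at its lowest located minimum, by 10.0 kcal/mol. Next in the row, going from B3LYP-D3(BJ)/def2-SVP to M06-2X/def2-TZVP//B3LYP-D3(BJ)/def2-SVP, in electronic energy in the gas phase, raises the barrier, counted from the reactant at its lowest located minimum, by 13.2 kcal/mol. For the remaining method, going from B3LYP-D3(BJ)/def2-SVP to ωB97X-D/def2-SVP//B3LYP-D3(BJ)/def2-SVP, in electronic energy in the gas phase, raises the barrier, counted from the reactant at its lowest located minimum, by 6.1 kcal/mol.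

Last comes the solvent, with two continuum models for each of two solvents. The first solvent gives this pair: at B3LYP-D3(BJ)/def2-SVP, in electronic energy, a conductor-like polarizable continuum model of acetonitrile in place of the gas phase raises the barrier, counted from the reactant at its lowest located minimum, by 4.8 kcal/mol, while at B3LYP-D3(BJ)/def2-SVP, in electronic energy, the SMD (solvation model based on density) continuum model of acetonitrile in place of the gas phase raises the barrier, counted from the reactant at its lowest located minimum, by 3.2 kcal/mol. The second solvent gives its own pair: at B3LYP-D3(BJ)/def2-SVP, in electronic energy, a conductor-like polarizable continuum model of toluene in place of the gas phase raises the barrier, counted from the reactant at its lowest located minimum, by 2.8 kcal/mol, while at B3LYP-D3(BJ)/def2-SVP, in electronic energy, the SMD (solvation model based on density) continuum model of toluene in place of the gas phase raises the barrier, counted from the reactant at its lowest located minimum, by 1.9 kcal/mol.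

That leaves the question of where the step leads. The step has a reaction energy of -15.2 kcal/mol between the minima at the two ends of the path, in electronic energy at ωB97M-V/def2-TZVP//B3LYP-D3(BJ)/def2-SVP in the gas phase. The reference method gives a reaction energy of -21.3 kcal/mol between the minima at the two ends of the path, in electronic energy at B3LYP-D3(BJ)/def2-SVP in the gas phase.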